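Bonds to make in `FC(F)(F)/[CH:8]=[CH:7]/[CH:4]=[CH2:3].O=C[C:5](F)=[CH2:9]>>O=C[C@@:5]1(F)[C@H:8](C(F)(F)F)[CH:7]=[CH:4][CH2:3][CH2:9]1`: C3-C9 and C8-C5. The neighbouring bonds change as well. C3-C4 drops to a single bond, C7-C8 drops to a single bond, and C9-C5 drops to a single bond. C4-C7 rises to a double bond.

Reading the partners: in `[CH2:3]=[CH:4]/[CH:7]=[CH:8]/C(F)(F)F` the trifluoromethyl group stands on C8 and C3 is a methylene end; in `[CH2:9]=[C:5](F)C=O` C5 carries the fluorine and the formyl group, and C9 is the other methylene end. With C3-C9 and C8-C5 drawn in, C3, C4, C7, C8, C5 and C9 make up a six-membered ring in `O=C[C@]1(F)CCC=C[C@H]1C(F)(F)F`, and the formyl group, the fluorine and the trifluoromethyl group all stand on that ring.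

As drawn, from left to right, this step is a Diels-Alder reaction.

The saddle point for this step is exo, with the formyl group s-cis to the C9-C5 double bond, and its reacting atoms form a ring of six. It and the minima on both sides were optimised at B3LYP-D3(BJ)/def2-SVP in gas phase; every other level here is a single point on those geometries. Two things stay open. How high is the barrier at each level? And how far does the number shift from one level to the next?

The setting, unless another is named: electronic energy, B3LYP-D3(BJ)/def2-SVP, the gas phase, with a barrier measured from the separated molecules.

Start with the level that produced the geometries, where the calculation gives a barrier of 11.0 kcal/mol above the separated molecules, in electronic energy at B3LYP-D3(BJ)/def2-SVP in the gas phase. Over the whole step it finds a reaction energy that comes to -46.6 kcal/mol between the separate, relaxed molecules of the two sides, in electronic energy at B3LYP-D3(BJ)/def2-SVP in the gas phase.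

Now the basis set alone changes, with the functional kept. The saddle point here stands at a barrier of 10.4 kcal/mol above the separated molecules, in electronic energy at B3LYP-D3(BJ)/6-31G(d)//B3LYP-D3(BJ)/def2-SVP in the gas phase. The whole step comes out with a reaction energy that comes to -46.4 kcal/mol between the separate, relaxed molecules of the two sides, in electronic energy at B3LYP-D3(BJ)/6-31G(d)//B3LYP-D3(BJ)/def2-SVP in the gas phase. In electronic energy in the gas phase, the change from B3LYP-D3(BJ)/def2-SVP to B3LYP-D3(BJ)/6-31G(d)//B3LYP-D3(BJ)/def2-SVP moves the barrier, counted from the separated molecules, by 0.6 kcal/mol: the two values count as about the same.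

Next, functional and basis set both change, and this is the final level on my list. The single points give a barrier of 19.3 kcal/mol above the separated molecules, in electronic energy at ωB97M-V/def2-TZVP//B3LYP-D3(BJ)/def2-SVP in the gas phase. For the whole step, they give a reaction energy that comes to -48.0 kcal/mol between the separate, relaxed molecules of the two sides, in electronic energy at ωB97M-V/def2-TZVP//B3LYP-D3(BJ)/def2-SVP in the gas phase. In electronic energy in the gas phase, the change from B3LYP-D3(BJ)/def2-SVP to ωB97M-V/def2-TZVP//B3LYP-D3(BJ)/def2-SVP raises the barrier, counted from the separated molecules, by 8.3 kcal/mol.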